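Notes to self on the ring-opening shift in `CO[C:8]1([NH:4]C)[O:1][CH:6]1O>>CO[C:8](=[O:1])[CH:6](O)[NH:4]C`.

Start with what is drawn. The reactant `CO[C:8]1([NH:4]C)[O:1][CH:6]1O` holds a three-membered ring made of C8, O1 and C6. C8 carries a methoxy group and the methylamino group through N4. C6 carries a hydroxyl group and one hydrogen. O1 bridges the two carbons. In the product `CO[C:8](=[O:1])[CH:6](O)[NH:4]C` the small ring is gone: C8 is now the carbonyl carbon of a methyl ester, and C6 bears both the hydroxyl group and the methylamino nitrogen.

Reading the two drawings against each other gives the bond list. C6-N4 forms. C6-O1 breaks. N4-C8 breaks. C8-O1 rises to a double bond. So the nitrogen moves from one ring carbon to its neighbour while the ring oxygen lets go of C6 and stays on C8. At the saddle point the reacting atoms N4, C8, O1 and C6 form a ring of four atoms.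

The saddle point and the minima on both sides were optimised at B3LYP-D3(BJ)/def2-SVP in the gas phase; the other levels are single points on those structures. Convention for my energies: what follows is electronic energy at B3LYP-D3(BJ)/def2-SVP in the gas phase wherever nothing else is named, with each barrier counted from the minimum at the reactant end of the path.

Questions to keep open while reading on. How high is the climb for this shift of nitrogen? How much does the number depend on the level that is named next to it? What does taking away the D3(BJ) term do, and what does the change to the other named level do?

Shifts come ahead of the absolute values, starting with the level closest in name to the geometry's own. For that one, going from B3LYP-D3(BJ)/def2-SVP to B3LYP/def2-SVP//B3LYP-D3(BJ)/def2-SVP, in electronic energy in the gas phase, moves the barrier, counted from the minimum at the reactant end of the path, by 0.4 kcal/mol, which counts as about the same. For the second one, going from B3LYP-D3(BJ)/def2-SVP to M06-2X/def2-TZVP//B3LYP-D3(BJ)/def2-SVP, in electronic energy in the gas phase, raises the barrier, counted from the minimum at the reactant end of the path, by 8.0 kcal/mol.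

Now the barriers themselves, same order of levels. The geometry's own level yields a barrier of 33.1 kcal/mol in electronic energy above the minimum at the reactant end of the path at B3LYP-D3(BJ)/def2-SVP in the gas phase. The single point with the D3(BJ) term left out comes to a barrier of 33.5 kcal/mol in electronic energy above the minimum at the reactant end of the path at B3LYP/def2-SVP//B3LYP-D3(BJ)/def2-SVP in the gas phase. The remaining single point shows a barrier of 41.2 kcal/mol in electronic energy above the minimum at the reactant end of the path at M06-2X/def2-TZVP//B3LYP-D3(BJ)/def2-SVP in the gas phase.

Reaction energies get their own paragraph, again in the same order. From ring compound to ester the calculation finds a -34.0 kcal/mol reaction energy in electronic energy between the minima at the two ends of the path at B3LYP-D3(BJ)/def2-SVP in the gas phase. Next in line stands a -33.7 kcal/mol reaction energy in electronic energy between the minima at the two ends of the path at B3LYP/def2-SVP//B3LYP-D3(BJ)/def2-SVP in the gas phase. The entry that closes the set is a -30.7 kcal/mol reaction energy in electronic energy between the minima at the two ends of the path at M06-2X/def2-TZVP//B3LYP-D3(BJ)/def2-SVP in the gas phase.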